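Looking at `CC/[CH:7]=[N+:4](/C)[O-:1].C/[CH:2]=[CH:3]/OC(F)(F)F>>CC[C@@H:7]1[N:4](C)[O:1][C@H:2](C)[C@H:3]1OC(F)(F)F`, two bonds have to be made, C7-C3 and O1-C2. C7-N4 drops to a single bond, and C3-C2 drops to a single bond. The step drawn here, read from left to right, is a 1,3-dipolar cycloaddition of a nitrone to an alkene. On the one side, C7 carries the ethyl group, N4 carries a methyl group and the positive charge, and O1 carries the negative charge. On the other side, C2 carries a methyl group and C3 carries the trifluoromethoxy group. The product has a five-membered ring with nitrogen and oxygen side by side.

Anyone planning this coupling has two plain questions. How high is the barrier to reach the saddle point? And how much does that number depend on the level chosen?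

The saddle point, which has the exo shape, and the minima on both sides were optimised at B3LYP-D3(BJ)/def2-SVP, and each other level here is a single point on those geometries. Endo and exo go by the alkene's methyl group here, and not by its ether group. Unless something else is named, barriers are counted from the separated molecules and given in electronic energy, in the gas phase, at B3LYP-D3(BJ)/def2-SVP. On that footing, the step has a barrier of 8.2 kcal/mol in electronic energy above the separated molecules at B3LYP-D3(BJ)/def2-SVP in the gas phase. A change of basis set alone gives a barrier of 8.0 kcal/mol in electronic energy above the separated molecules at B3LYP-D3(BJ)/6-31G(d)//B3LYP-D3(BJ)/def2-SVP in the gas phase. With a different functional and basis set, the calculation has a barrier of 12.3 kcal/mol in electronic energy above the separated molecules at PBE0-D3(BJ)/def2-TZVP//B3LYP-D3(BJ)/def2-SVP in the gas phase. The remaining level carries a barrier of 15.8 kcal/mol in electronic energy above the separated molecules at ωB97X-D/def2-TZVP//B3LYP-D3(BJ)/def2-SVP in the gas phase.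

What about the far end of the path, the ring product set against the two starting molecules? The level of the geometry gives a reaction energy that comes to -31.7 kcal/mol in electronic energy between the separate, relaxed molecules of the two sides at B3LYP-D3(BJ)/def2-SVP in the gas phase. The change of basis set alone brings a reaction energy that comes to -33.7 kcal/mol in electronic energy between the separate, relaxed molecules of the two sides at B3LYP-D3(BJ)/6-31G(d)//B3LYP-D3(BJ)/def2-SVP in the gas phase. The next level has a reaction energy that comes to -32.2 kcal/mol in electronic energy between the separate, relaxed molecules of the two sides at PBE0-D3(BJ)/def2-TZVP//B3LYP-D3(BJ)/def2-SVP in the gas phase. The remaining level carries a reaction energy that comes to -31.4 kcal/mol in electronic energy between the separate, relaxed molecules of the two sides at ωB97X-D/def2-TZVP//B3LYP-D3(BJ)/def2-SVP in the gas phase.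

Now each barrier goes beside the value at the level of the geometry. Taking the basis-set change, with B3LYP-D3(BJ)/def2-SVP as the reference, B3LYP-D3(BJ)/6-31G(d)//B3LYP-D3(BJ)/def2-SVP moves the barrier, counted from the separated molecules, by no more than 0.2 kcal/mol, in electronic energy in the gas phase: the two values count as about the same. For the next level, with B3LYP-D3(BJ)/def2-SVP as the reference, PBE0-D3(BJ)/def2-TZVP//B3LYP-D3(BJ)/def2-SVP gives a barrier, counted from the separated molecules, that is 4.1 kcal/mol higher, in electronic energy in the gas phase. For the remaining one, with B3LYP-D3(BJ)/def2-SVP as the reference, ωB97X-D/def2-TZVP//B3LYP-D3(BJ)/def2-SVP gives a barrier, counted from the separated molecules, that is 7.6 kcal/mol higher, in electronic energy in the gas phase.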